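`Cl[C:6]([CH:5]=[C:4]=[O:3])=[O:8].CCO[C:1]#[CH:9]>>CCO[c:1]1[o:8][c:6](Cl)[cH:5][c:4](=[O:3])[cH:9]1`

`Cl[C:6]([CH:5]=[C:4]=[O:3])=[O:8].FC(F)(F)[C:1]#[CH:9]>>FC(F)(F)[c:1]1[o:8][c:6](Cl)[cH:5][c:4](=[O:3])[cH:9]1`

As drawn, from left to right, either reaction is a [4+2] cycloaddition of an alpha-oxoketene with an alkyne to a 4H-pyran-4-one.

The single change between the two structures is the group on C1 of the alkyne: the ethoxy member carries an ethoxy group there, bound through its oxygen, and the trifluoromethyl member a trifluoromethyl group, bound through its carbon. The other alkyne carbon, C9, is a terminal carbon with one hydrogen. The partner is the same molecule in each reaction, a ketene whose carbon C5 bears a hydrogen and an acid chloride carbonyl. Its chain runs from O8 through C6, which also holds the chlorine, and C5 to C4, the ketene carbon, which is doubly bonded to O3. Two bonds form in each reaction, O8-C1 and C4-C9, and no bond is drawn as breaking. C6-C5 rises to a double bond, O8-C6 drops to a single bond, as does C5-C4, and C1-C9 goes from a triple to a double bond. The varied group sits directly on C1, an atom that gains a bond. Each product is a six-membered ring of O8, C1, C9, C4, C5 and C6, with O3 as the carbonyl oxygen on C4, the chlorine on C6 and the varied group on C1, next to the ring oxygen O8.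

Each structure is the one optimised at B3LYP-D3(BJ)/def2-SVP, whatever the level of its energy; a gap is called only where it is larger than 1.0 kcal/mol; both members' barriers are counted from the separated molecules; the barriers are told in electronic energy, in the gas phase. The ethoxy member comes to a barrier of 6.9 kcal/mol at M06-2X/def2-TZVP, the trifluoromethyl member to one of 27.4 kcal/mol: the two lie 20.5 kcal/mol apart, and the ethoxy member has the lower barrier. For the ethoxy member the barrier at ωB97M-V/def2-TZVP is 6.8 kcal/mol, for the trifluoromethyl member it is 26.4 kcal/mol; the gap is 19.6 kcal/mol, and the lower barrier is the ethoxy member's. With the change of level the ethoxy member's barrier moves by -0.1 kcal/mol and the trifluoromethyl member's by -1.0 kcal/mol; the gap between the two, counted as the trifluoromethyl member's barrier less the ethoxy member's, changes from +20.5 kcal/mol to +19.6 kcal/mol, by 0.9 kcal/mol. Across 333 counted pairs of 229 reactions in this class, the same change of level moves a barrier by 0.9 kcal/mol in the median and a pair's gap by 0.3 kcal/mol, sizes without sign; eight of ten gaps move by 0.5 kcal/mol or less; 231 of the pairs have a gap that is called at M06-2X/def2-TZVP: at ωB97M-V/def2-TZVP the order is kept in 212 of these, turned round in none and too close to call in 19; the count holds this pair too. When a further pair of the class is taken up, the gap at M06-2X/def2-TZVP stands for the gap at ωB97M-V/def2-TZVP, give or take 0.5 kcal/mol in eight cases of ten; a barrier by itself moves by 0.9 kcal/mol in the median, at least twice as far as a gap (0.3 kcal/mol); none of these numbers says how accurate either level is. This pair's own move of the gap, 0.9 kcal/mol, lies beyond the 0.5 kcal/mol of eight in ten; the ethoxy member has the lower barrier at M06-2X/def2-TZVP and at ωB97M-V/def2-TZVP alike: the order holds.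

How often such an estimate holds was counted on some computed cases of the class; for further cases it may hold less often.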